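`COc1ccc([N:5]=[N+:8]=[N-:9])cc1.CS[C:7]#[CH:4]`

I start with what sits at the reacting atoms. N5 carries the para-methoxyphenyl ring. N9 is the open end of the azide, and N8 stands between them. C7 carries the methylthio group through its sulfur. C4 is the alkyne end, with one hydrogen on it. I write the step down as drawn: `COc1ccc([N:5]=[N+:8]=[N-:9])cc1.CS[C:7]#[CH:4]>>COc1ccc(-[n:5]2[n:8][n:9][cH:4][c:7]2SC)cc1`. As drawn, from left to right, this step is a 1,3-dipolar cycloaddition of an azide to an alkyne. Two bonds form, N5-C7 and N9-C4. The product holds a five-membered ring, and that ring puts the methylthio group right beside the aryl group.

Now the expectations, taken from the structures alone. The forecaster reasoned that the methylthio group would polarize the alkyne only mildly and that it would not lower the climb much. It thought the para-methoxy group would help only a little. The forecaster expected the methylthio group beside the aryl group on N5 to push the climb up slightly. For the far end of the path, the forecaster expected the ring closure to release energy, with two pi bonds traded for two sigma bonds and a new ring formed. It thought the contact between the neighbouring aryl and methylthio groups would trim that release.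

I need numbers now. Here the level is ωB97M-V/def2-TZVP//B3LYP-D3(BJ)/def2-SVP in the gas phase, energies are told in electronic energy and a barrier is measured from the separated molecules, save where something else is named. How high is the saddle point? The calculation gives a barrier of 18.7 kcal/mol above the separated molecules, in electronic energy at ωB97M-V/def2-TZVP//B3LYP-D3(BJ)/def2-SVP in the gas phase. The blind forecast of 26.0 kcal/mol for the barrier in electronic energy above the separated molecules at ωB97M-V/def2-TZVP//B3LYP-D3(BJ)/def2-SVP in the gas phase proved 7.3 kcal/mol too high.

I move to the other start. The two partners can also rest as a complex. Here I find a barrier of 23.2 kcal/mol above the complex of the two partners, in electronic energy at ωB97M-V/def2-TZVP//B3LYP-D3(BJ)/def2-SVP in the gas phase. Now the gap between the two zeros. Counted from the complex of the two partners the barrier in electronic energy at B3LYP-D3(BJ)/def2-SVP in the gas phase is 6.2 kcal/mol higher than counted from the separated molecules. Keep basis-set superposition in mind: with a double-zeta basis, partners that sit close use each other's basis functions, so the complex and the saddle point both come out a few kcal/mol too low relative to the separated molecules.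

Next I keep the structures and change the method. Level after level on the same structures (the saddle point and the minima on both sides, from B3LYP-D3(BJ)/def2-SVP), the barrier in electronic energy above the separated molecules in the gas phase reads 12.5 kcal/mol at B3LYP-D3(BJ)/def2-SVP, 17.7 kcal/mol at B3LYP/6-31G(d), 18.7 kcal/mol at M06-2X/6-311+G(d,p) and 18.7 kcal/mol at ωB97M-V/def2-TZVP. I take the shifts one at a time. Going from B3LYP-D3(BJ)/def2-SVP to B3LYP/6-31G(d)//B3LYP-D3(BJ)/def2-SVP, in electronic energy in the gas phase, raises the barrier, counted from the separated molecules, by 5.2 kcal/mol. Going from B3LYP-D3(BJ)/def2-SVP to M06-2X/6-311+G(d,p)//B3LYP-D3(BJ)/def2-SVP, in electronic energy in the gas phase, raises the barrier, counted from the separated molecules, by 6.2 kcal/mol.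

Last come the surroundings. I try two continuum models in each of two solvents. Going from the gas phase to a conductor-like polarizable continuum model of acetonitrile at B3LYP-D3(BJ)/def2-SVP, in electronic energy, raises the barrier, counted from the separated molecules, by 1.5 kcal/mol. Going from the gas phase to the SMD (solvation model based on density) continuum model of acetonitrile at B3LYP-D3(BJ)/def2-SVP, in electronic energy, moves the barrier, counted from the separated molecules, by 0.3 kcal/mol: the two values count as about the same. Going from the gas phase to a conductor-like polarizable continuum model of toluene at B3LYP-D3(BJ)/def2-SVP, in electronic energy, moves the barrier, counted from the separated molecules, by 0.9 kcal/mol: the two values count as about the same. Going from the gas phase to the SMD (solvation model based on density) continuum model of toluene at B3LYP-D3(BJ)/def2-SVP, in electronic energy, moves the barrier, counted from the separated molecules, by 0.4 kcal/mol: the two values count as about the same.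

Where does the step lead? The path ends with a reaction energy that comes to -66.6 kcal/mol between the minima at the two ends of the path, in electronic energy at ωB97M-V/def2-TZVP//B3LYP-D3(BJ)/def2-SVP in the gas phase. The same two ends carry a reaction energy that comes to -64.5 kcal/mol between the minima at the two ends of the path, in electronic energy at B3LYP-D3(BJ)/def2-SVP in the gas phase. I also note a reaction energy that comes to -71.2 kcal/mol between the separate, relaxed molecules of the two sides, in electronic energy at ωB97M-V/def2-TZVP//B3LYP-D3(BJ)/def2-SVP in the gas phase. The blind forecast of -54.0 kcal/mol for the reaction energy in electronic energy between the separate, relaxed molecules of the two sides at ωB97M-V/def2-TZVP//B3LYP-D3(BJ)/def2-SVP in the gas phase proved 17.2 kcal/mol too high.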